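Groups at the reacting atoms, read off the drawing: `C[C:2]#[N+:3][N-:8]c1ccc([N+](=O)[O-])cc1.CS(=O)(=O)[C:1]#[N:9]>>CS(=O)(=O)[c:1]1[n:8](-c2ccc([N+](=O)[O-])cc2)[n:3][c:2](C)[n:9]1`. As drawn, from left to right, this step is a 1,3-dipolar cycloaddition of a nitrile imine to a cyano group.

The nitrile imine `C[C:2]#[N+:3][N-:8]c1ccc([N+](=O)[O-])cc1` is a three-atom chain, C2, N3, N8. C2 carries a methyl group and is joined to N3 by a triple bond. N3 bears the formal plus charge and N8 the formal minus charge, and N8 carries a phenyl ring with a nitro group para to that nitrogen. The other molecule, `CS(=O)(=O)[C:1]#[N:9]`, is methanesulfonyl cyanide: a methylsulfonyl group attached through sulfur to C1, with C1 triply bonded to N9, a terminal nitrogen with no substituent. On the product side stands one molecule, the triazole `C[c:2]1[n:9][c:1](S(C)(=O)=O)[n:8](-c2ccc([N+](=O)[O-])cc2)[n:3]1`, a five-membered ring of two carbons and three nitrogens, running C1, N8, N3, C2, N9 and back to C1. Two bonds are new: C2-N9 forms between the carbon end of the chain and the cyano nitrogen, and N8-C1 forms between the nitrogen end of the chain and the cyano carbon. No atom leaves its partner, and nothing breaks as drawn. The triple bonds C2-N3 and N9-C1 of the two reactants are ring bonds in the product. The ring as drawn carries no formal charge. The methylsulfonyl group and the nitrophenyl group stand on neighbouring ring atoms, C1 and N8.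

The comparison is of electronic energies in the gas phase; the two levels differ in how the energy is computed, not in the structures: the geometries are those of B3LYP-D3(BJ)/def2-SVP; by reaction energy is meant the difference between the separate, relaxed molecules of the two sides. For this step the calculation gives a reaction energy of -88.1 kcal/mol at B3LYP-D3(BJ)/def2-SVP and of -77.7 kcal/mol at B3LYP-D3(BJ)/def2-TZVP: the reaction energy shifts by +10.4 kcal/mol. For this class (76 counted steps), the shift has its median at +9.0 kcal/mol; +8.0 kcal/mol to +10.5 kcal/mol holds eight of ten; this step is not among those counted; it lies inside that span. With a further step of this class in hand, add 9.0 kcal/mol to the value at B3LYP-D3(BJ)/def2-SVP, and the result estimates that step's reaction energy at B3LYP-D3(BJ)/def2-TZVP; 1.5 kcal/mol is the margin (how far that span reaches from its median); that margin is on the change of level alone. This step by the rule: -88.1 kcal/mol plus 9.0 kcal/mol comes to -79.1 kcal/mol; the value computed at B3LYP-D3(BJ)/def2-TZVP is -77.7 kcal/mol, a gap of 1.4 kcal/mol, inside the margin; taken over unchanged, the value at B3LYP-D3(BJ)/def2-SVP would lie 10.4 kcal/mol from the one at B3LYP-D3(BJ)/def2-TZVP.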